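A: Take the drawing: `N#CC/[CH:2]=[CH:4]\[O:3][CH2:5][C:7]#[CH:8]>>N#CC[C@H:2]([CH:8]=[C:7]=[CH2:5])[CH:4]=[O:3]`. A cyanomethyl group sits on C2, which is double-bonded to C4. C4 bears O3, O3 bears the methylene C5, and C5 is joined to the alkyne carbon C7. The terminal carbon C8 carries one hydrogen.

B: Which bonds change?

A: C2-C8 forms and O3-C5 breaks. C4-O3 rises to a double bond, C2-C4 drops to a single bond, C5-C7 rises to a double bond and C7-C8 drops to a double bond. At the transition state the reacting atoms form a ring of six atoms.

B: What do we call it?

A: The step drawn here, read from left to right, is a propargyl Claisen-type [3,3]-sigmatropic rearrangement to an allene.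

B: From the structures alone, what would one expect?

A: The forecaster expected the barrier to sit slightly above that of an unsubstituted propargyl vinyl ether. It reasoned that the cis geometry at C2-C4 would cost a little at the transition state. It thought the remote cyano group would change the barrier only slightly.

B: And the reaction energy?

A: The forecaster reasoned that a strong carbonyl double bond and a carbon-carbon single bond would replace a carbon-oxygen single bond and a carbon-carbon double bond. The forecaster judged that forming the allene would hand back part of that gain.

B: How high does the climb come out?

A: First the convention: what follows is electronic energy at ωB97M-V/def2-TZVP on geometries from B3LYP-D3(BJ)/def2-SVP in the gas phase wherever nothing else is named, with each barrier counted from the reactant at its lowest located minimum. The calculation gives a barrier of 31.2 kcal/mol in electronic energy above the reactant at its lowest located minimum at ωB97M-V/def2-TZVP//B3LYP-D3(BJ)/def2-SVP in the gas phase. The blind forecast of 31.0 kcal/mol for the barrier in electronic energy above the reactant at its lowest located minimum at ωB97M-V/def2-TZVP//B3LYP-D3(BJ)/def2-SVP in the gas phase was 0.2 kcal/mol too low, which counts as a hit.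

B: And with other levels on the same structures?

A: Keeping the structures of the saddle point and of the minima on both sides as B3LYP-D3(BJ)/def2-SVP gave them, the barrier in electronic energy above the reactant at its lowest located minimum in the gas phase is 26.3 kcal/mol at B3LYP-D3(BJ)/def2-SVP, 25.1 kcal/mol at B3LYP-D3(BJ)/def2-TZVP, 32.2 kcal/mol at M06-2X/def2-TZVP, 32.9 kcal/mol at ωB97X-D/def2-SVP and 31.2 kcal/mol at ωB97M-V/def2-TZVP.

B: What does each change do against the level that made the geometries?

A: In electronic energy in the gas phase, the change from B3LYP-D3(BJ)/def2-SVP to B3LYP-D3(BJ)/def2-TZVP//B3LYP-D3(BJ)/def2-SVP lowers the barrier, counted from the reactant at its lowest located minimum, by 1.2 kcal/mol. Beside that, in electronic energy in the gas phase, the change from B3LYP-D3(BJ)/def2-SVP to M06-2X/def2-TZVP//B3LYP-D3(BJ)/def2-SVP raises the barrier, counted from the reactant at its lowest located minimum, by 5.9 kcal/mol. In electronic energy in the gas phase, the change from B3LYP-D3(BJ)/def2-SVP to ωB97X-D/def2-SVP//B3LYP-D3(BJ)/def2-SVP raises the barrier, counted from the reactant at its lowest located minimum, by 6.6 kcal/mol.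

B: Where does the step lead?

A: The path ends with a -23.6 kcal/mol reaction energy in electronic energy between the minima at the two ends of the path at ωB97M-V/def2-TZVP//B3LYP-D3(BJ)/def2-SVP in the gas phase. The same minima carry a -25.1 kcal/mol reaction energy in electronic energy between the minima at the two ends of the path at B3LYP-D3(BJ)/def2-SVP in the gas phase. The step also has a -23.7 kcal/mol reaction energy in electronic energy between the separate, relaxed molecules of the two sides at ωB97M-V/def2-TZVP//B3LYP-D3(BJ)/def2-SVP in the gas phase. The blind forecast of -16.0 kcal/mol for the reaction energy in electronic energy between the separate, relaxed molecules of the two sides at ωB97M-V/def2-TZVP//B3LYP-D3(BJ)/def2-SVP in the gas phase was 7.7 kcal/mol too high.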